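On seeing `N[C:9](=[O:7])[C:3]#[CH:8]>>N[C:9]#[C:3][CH:8]=[O:7]`, the forecaster thought of an oxygen shifting across the carbon chain. On the left O7 is the carbonyl oxygen of the amide on C9, and C3 and C8 share the triple bond, with C8 at its open end. On the right the nitrogen still sits on C9, the triple bond stands between C9 and C3, and O7 is the carbonyl oxygen of an aldehyde at C8. O7-C8 forms and C9-O7 breaks.

What would the atoms have to do to get there? The forecaster reasoned that no fragment could be released at any point. It pictured a four-membered ring of C9, C3, C8 and O7 at the top of the path. The forecaster argued that such a ring would be awkward, with the oxygen coming at C8 across the linear alkyne axis and bending forced at C3 and C8.

What would the change cost? The forecaster judged that the reactant would give up its amide conjugation between the nitrogen lone pair and the carbonyl. It thought that the link from the amino group through the alkyne to the aldehyde would recover less than a full amide offers. The step should therefore be endothermic. The awkward ring and the lost conjugation should both add to the barrier.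

Where on the path would the top lie, and how would the two carbon-oxygen bonds look there? The forecaster concluded that an endothermic step through such a ring would have a late transition state. Both carbon-oxygen distances should be long at that point. The forming bond should be somewhat shorter than the breaking one.

What does the path itself look like? The calculation locates a single imaginary frequency of 604i cm-1 on it. The path runs in two stages through a single transition state, with no minimum between them.

How high is the climb? Here energies are given in electronic energy at B3LYP-D3(BJ)/def2-SVP in the gas phase, unless something else is named, and a barrier is counted from the minimum at the reactant end of the path. The calculation gives a barrier in electronic energy above the minimum at the reactant end of the path at B3LYP-D3(BJ)/def2-SVP in the gas phase that comes to 83.2 kcal/mol. The blind forecast of 68.0 kcal/mol for the barrier in electronic energy above the minimum at the reactant end of the path at B3LYP-D3(BJ)/def2-SVP in the gas phase lies 15.2 kcal/mol under the calculated value. Between the two ends of the reaction stands a reaction energy of 13.2 kcal/mol in electronic energy between the minima at the two ends of the path at B3LYP-D3(BJ)/def2-SVP in the gas phase.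

How long is the new carbon-oxygen bond at the top? The path ends with O7-C8 measuring 1.22 Å at the product end of the path. The optimised structure has O7-C8 measuring 1.33 Å at the transition state. The forecast of 1.72 Å for O7-C8 is 0.39 Å longer than the calculated value.

And the old bond? The path opens with C9-O7 measuring 1.22 Å at the reactant end of the path. The computed geometry at the top has C9-O7 measuring 1.71 Å at the transition state. The forecast of 1.85 Å for C9-O7 is 0.14 Å longer than the calculated value and counts as a hit. Set side by side, C9-O7 at the transition state, 1.71 Å, is longer than O7-C8, 1.33 Å.

How does the charge sit on the three ring atoms that carry the change? For what comes now, by bond order is meant the Wiberg bond order in the IAO basis, by charge the IAO charge. The oxygen series opens with O7 with a charge of -0.45 e at the reactant end of the path and goes on to O7 with a charge of -0.43 e at the transition state. The carbon that receives the oxygen pairs C8 with a charge of -0.18 e at the reactant end of the path with C8 with a charge of 0.23 e at the transition state. The carbon across the ring pairs C9 with a charge of 0.43 e at the reactant end of the path with C9 with a charge of 0.34 e at the transition state.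

What do the bonds look like at the top of the climb? The two carbon-oxygen bonds stand at an O7-C8 bond order of 1.23 and a C9-O7 bond order of 0.60. The carbon backbone shows a C3-C8 bond order of 1.29 and a C9-C3 bond order of 1.60. In the motion across the barrier, C9-O7 makes up 92% of the stretching of the two forming and breaking bonds in the imaginary mode, and O7-C8 makes up 8% of the stretching of the two forming and breaking bonds in the imaginary mode.

How far have the two bonds come, then? O7-C8 has covered 67% of the way to its product bond order at the transition state, and C9-O7 has covered 68% of the way to its product bond order. On average the two forming and breaking bonds stand at 67% of their change in bond order, with a synchronicity of 0.99 at the transition state. The blind forecast that the transition state would be late holds: the transition state is late.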